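`CC[N+:3](=[CH2:5])[O-:1].NC(=O)[CH:8]=[CH2:9]`

Across five cycloadditions that differ only in the group on N3, which quantity changes from member to member along with the barrier?

The ethyl member stands for the reaction as drawn: `CC[N+:3](=[CH2:5])[O-:1].NC(=O)[CH:8]=[CH2:9]>>CC[N:3]1[CH2:5][CH2:9][C@H:8](C(N)=O)[O:1]1`. One partner is the same throughout, `[CH2:9]=[CH:8]C(N)=O`, with an amide group on C8 and an unsubstituted end at C9. The other partner carries a formal positive charge on N3 and a formal negative charge on O1, and the drawn product `CC[N:3]1[CH2:5][CH2:9][C@H:8](C(N)=O)[O:1]1` has neither charge. In every member the same changes are drawn. A new bond C5-C9 forms between the two carbon ends, and a new bond O1-C8 forms between the oxygen and the carbon that bears the amide group. C5-N3 drops to a single bond, and C9-C8 drops to a single bond. The reacting atoms form a ring of five atoms at the transition state. In the drawn product, N3 and O1 are neighbours in a five-membered ring, and C8 is a stereocentre.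

What varies is attached directly to N3, and none of its own atoms belongs to the new ring. The two new bonds start at C5 and O1, the two neighbours of N3. The group therefore stands one bond away from both of the atoms on that side that take up a new partner. As drawn, the members fall into three sets according to the atom that joins the group to N3. In the ethyl member, the allyl member `C=CC[N+](=C)[O-]` and the (methoxycarbonyl)methyl member `C=[N+]([O-])CC(=O)OC`, that atom is a methylene carbon. This methylene carbon bears a methyl group in the ethyl member, a carbon-carbon double bond in the allyl member and the ester group in the (methoxycarbonyl)methyl member. In the cyclopropyl member `C=[N+]([O-])C1CC1` the joining atom belongs to a three-membered ring, and in the phenyl member `C=[N+]([O-])c1ccccc1` it belongs to a six-membered ring.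

The drawings say where the group sits, and they give no height for any barrier. How high is each barrier, and does that height go with the energy of the whole reaction or with the geometry of the saddle point?

What follows is electronic energy at ωB97M-V/def2-TZVP on geometries from B3LYP-D3(BJ)/def2-SVP in the gas phase wherever nothing else is named, with each barrier counted from the separated molecules. Each member's transition state is the exo one; the endo paths are not compared here. The ethyl and allyl groups both put a methylene carbon on N3, and the barrier in electronic energy above the separated molecules at ωB97M-V/def2-TZVP//B3LYP-D3(BJ)/def2-SVP in the gas phase for the ethyl member, 7.4 kcal/mol, and that for the allyl member, 6.7 kcal/mol, are about the same. Turning to the six-membered ring on N3, the lowest barrier in electronic energy above the separated molecules at ωB97M-V/def2-TZVP//B3LYP-D3(BJ)/def2-SVP in the gas phase in the series is 3.6 kcal/mol, for the phenyl member. That leaves one member from the methylene set and the one with the three-membered ring, and here the barrier in electronic energy above the separated molecules at ωB97M-V/def2-TZVP//B3LYP-D3(BJ)/def2-SVP in the gas phase for the cyclopropyl member, 7.4 kcal/mol, is higher than that for the (methoxycarbonyl)methyl member, 5.8 kcal/mol. The five barriers cover a range of 3.8 kcal/mol between the lowest and the highest value of the barrier in electronic energy above the separated molecules at ωB97M-V/def2-TZVP//B3LYP-D3(BJ)/def2-SVP in the gas phase in the series.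

The geometry calculations carry energies of their own. Those barriers cover a range of 4.5 kcal/mol between the lowest and the highest value of the barrier in electronic energy above the separated molecules at B3LYP-D3(BJ)/def2-SVP in the gas phase in the series. Among them stand a barrier of -2.6 kcal/mol in electronic energy above the separated molecules at B3LYP-D3(BJ)/def2-SVP in the gas phase for the phenyl member and a barrier of -0.2 kcal/mol in electronic energy above the separated molecules at B3LYP-D3(BJ)/def2-SVP in the gas phase for the (methoxycarbonyl)methyl member.

Now the reaction energies. In rising order of the reaction energy in electronic energy between the separate, relaxed molecules of the two sides at ωB97M-V/def2-TZVP//B3LYP-D3(BJ)/def2-SVP in the gas phase: the phenyl member, -41.3 kcal/mol, and the (methoxycarbonyl)methyl member, -41.2 kcal/mol, about the same; the allyl member, -38.8 kcal/mol, and the cyclopropyl member, -38.6 kcal/mol, about the same; the ethyl member, -37.3 kcal/mol. Does the reaction energy go along with the barrier here?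

Among the five members, in every pair that differs in both, the lower barrier in electronic energy above the separated molecules at ωB97M-V/def2-TZVP//B3LYP-D3(BJ)/def2-SVP in the gas phase goes with the lower reaction energy between the separate, relaxed molecules of the two sides; in one further pair the barrier differs though the reaction energy does not.

The next quantity is a length at the transition state. Two distances span the gap between the partners in each optimised structure, C5-C9 and O1-C8. The saddle points have 2.06 Å for C5-C9 and 2.25 Å for O1-C8 at the transition state of the ethyl member, 2.03 Å for C5-C9 and 2.26 Å for O1-C8 at the transition state of the allyl member, and 2.10 Å for C5-C9 and 2.29 Å for O1-C8 at the transition state of the phenyl member. Beside them stand 2.01 Å for C5-C9 and 2.29 Å for O1-C8 at the transition state of the cyclopropyl member and 2.08 Å for C5-C9 and 2.26 Å for O1-C8 at the transition state of the (methoxycarbonyl)methyl member. And the C5-C9 distance at the transition state, does it go with the barrier?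

Among the five members, in every pair that differs in both, the lower barrier in electronic energy above the separated molecules at ωB97M-V/def2-TZVP//B3LYP-D3(BJ)/def2-SVP in the gas phase goes with the longer C5-C9 distance at the transition state; in two further pairs the barrier differs though that distance does not.

The two new bonds come next, this time by their electronic structure. Bond orders are Wiberg bond orders in the IAO basis, at B3LYP-D3(BJ)/def2-SVP. How far has each new bond come at the saddle point, and which of the two has come further? Taken over the series, the transition state is early in all five members. The ethyl member gives the two values directly: C5-C9 has made 45% of its change in bond order at the transition state of the ethyl member, and O1-C8 has made 29% of its change in bond order. In the calculation, at the transition state of the ethyl member, O1-C8 is less advanced than C5-C9. The same question put to two further members has this answer: at the transition state of the allyl member, C5-C9 is further along than O1-C8, and C5-C9 is further along than O1-C8 at the transition state of the cyclopropyl member. With the six-membered ring on N3, C5-C9 has made 41% of its change in bond order at the transition state of the phenyl member, and O1-C8 has made 25% of its change in bond order. With the ester group one carbon away from N3, C5-C9 has made 43% of its change in bond order at the transition state of the (methoxycarbonyl)methyl member, and O1-C8 has made 28% of its change in bond order.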